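`[H]/N=[CH:9]\[NH:2]/[C:5](N)=[C:4](\C)N`

The bonds to be made and broken today lie among N2, C4 and C9, and this is the reaction as drawn: `[H]/N=[CH:9]\[NH:2]/[C:5](N)=[C:4](\C)N>>[H]/N=[CH:9]\[C@@:4](C)(N)/[C:5](N)=[N:2]/[H]`. A class here gathers steps in which the same bonds change; in this step a carbon-carbon bond forms, a carbon-nitrogen bond breaks, a carbon-nitrogen single bond becomes a double bond and a carbon-carbon double bond becomes a single bond; its fellow members are steps that start from one molecule, from two public data sets, recomputed here. Of a structure only the changing bonds, and which of them have an atom in common, decide on membership; 10 non-hydrogen atoms is the largest member's size.

What are you looking at on the left? An open chain with no ring in it. C9 carries one hydrogen and a double bond to a nitrogen that bears a hydrogen of its own, the imine group, and its single bond goes to N2. N2 carries a hydrogen and links C9 to C5. C5 bears an amino group and is double-bonded to C4, and C4 bears a methyl group and a second amino group. Which atom is C9 bound to on the right? C4, two bonds along the chain from N2. C4-C9 forms and N2-C9 breaks. What happens to the atoms between? N2-C5 rises to a double bond and C5-C4 drops to a single bond. At the saddle point N2, C5, C4 and C9 form a ring of four atoms. And what is new in the product? C4 now has four single bonds, to the methyl group, the amino group, C5 and C9, and it is drawn as a stereocentre. C5 bears its amino group and a double bond to N2, and N2 bears its hydrogen.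

The two barriers told here count from the minimum at the reactant end of the path; in this class one molecule passes through the saddle point; all at B3LYP-D3(BJ)/def2-SVP, geometries and harmonic frequencies too, as an ideal gas at 298.15 K and 1 atm. The Gibbs free energy of activation is the electronic barrier plus the changes in zero-point energy and thermal enthalpy, plus the entropy term, which is minus the temperature times the change in entropy. The electronic barrier of this step, 53.0 kcal/mol, becomes 51.6 kcal/mol in free energy: the correction amounts to -1.4 kcal/mol. 194 steps counted for the class: a median correction of -1.7 kcal/mol, four in five between -3.4 kcal/mol and -0.6 kcal/mol; this step's correction lies inside that range. For a further step of the class: its electronic barrier less 1.7 kcal/mol, margin 1.7 kcal/mol: enough in at least four of five counted steps. What the median correction gives here, 51.3 kcal/mol, misses the computed 51.6 kcal/mol by 0.3 kcal/mol: inside the margin.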